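`CC[C:2](=[O:9])/[C:7](F)=[C:1](/C)[O:6][C:8](C)=O>>CC/[C:2]([O:9][C:8](C)=O)=[C:7](\F)[C:1](C)=[O:6]`

`CC[C:2](=[O:9])/[C:7](c1ccoc1)=[C:1](/C)[O:6][C:8](C)=O>>CC/[C:2]([O:9][C:8](C)=O)=[C:7](\c1ccoc1)[C:1](C)=[O:6]`

Each of the two reactions drawn here, read from left to right, is a 1,5-shift of an acyl group between the two oxygens of an enol ester of a 1,3-dicarbonyl compound.

The frame is the same in the fluoro member and the 3-furyl member: an ethyl ketone with C2 double-bonded to O9, joined through C7 to C1, and C1 double-bonded to C7. C1 also carries a methyl group and the enol oxygen O6. O6 bears an acetyl group, and C8 is the carbonyl carbon of that acetyl group.

In both reactions the acetyl group changes oxygens: O9-C8 forms and O6-C8 breaks. The chain between the two oxygens rewrites its bonds in the same step: C2-C7 rises to a double bond, C7-C1 drops to a single bond, O9-C2 drops to a single bond and C1-O6 rises to a double bond.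

The one group that is changed stands on C7. The fluoro member carries a fluorine atom on that carbon, and the 3-furyl member carries a 3-furyl group. The furyl ring has five members, one of them oxygen, and it is attached through a ring carbon.

C7 is the middle carbon of the chain, and it belongs to neither O9-C8 nor O6-C8. It sits next to C2 and C1, the carbons that hold O9 and O6, and it keeps the same three neighbours from start to finish.

Each product is again an enol ester, now with the acetoxy group on C2 beside the ethyl group, and with a methyl ketone at C1, where O6 is the carbonyl oxygen.

No lower barrier is named where the two lie within 1.0 kcal/mol; the two barriers have the same kind of zero: the reactant at its lowest located minimum; the barriers are given in electronic energy, all of them at B3LYP-D3(BJ)/def2-SVP; the energies in both media rest on the geometries optimised in the gas phase.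

In the gas phase, the fluoro member has a barrier of 15.8 kcal/mol and the 3-furyl member one of 12.2 kcal/mol: the two lie 3.6 kcal/mol apart, and the 3-furyl member has the lower barrier.

In a conductor-like polarizable continuum model of acetonitrile the barrier is 16.1 kcal/mol for the fluoro member and 12.3 kcal/mol for the 3-furyl member; the gap is 3.8 kcal/mol, and the lower barrier is the 3-furyl member's.

The change from the gas phase to the conductor-like model of acetonitrile moves the fluoro member's barrier by +0.3 kcal/mol and the 3-furyl member's by +0.1 kcal/mol: the gap (the 3-furyl member's barrier less the fluoro member's) goes from -3.6 kcal/mol to -3.8 kcal/mol and so moves by 0.2 kcal/mol.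

With 311 pairs of 235 reactions of this class counted, 0.5 kcal/mol is the median size of a barrier's move and 0.3 kcal/mol that of a gap's; eight of ten gaps move by 0.8 kcal/mol or less; 175 of the pairs have a gap that is called in the gas phase: in the conductor-like model of acetonitrile the order is kept in 149 of these, turned round in none and too close to call in 26; this pair is one of those counted.

For a further pair of this class, the estimate of the gap in the conductor-like model of acetonitrile is the gap in the gas phase, to within 0.8 kcal/mol in eight cases of ten; against a gap's 0.3 kcal/mol, a barrier's own median move is 0.5 kcal/mol: more, but not twice as much; these numbers leave aside how near the continuum model comes to the truth.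

This pair's gap moves by 0.2 kcal/mol, within the allowance of 0.8 kcal/mol; the order of the two holds, with the 3-furyl member the lower in the gas phase as in the conductor-like model of acetonitrile.

How often such an estimate holds was counted on some computed cases of the class; for further cases it may hold less often.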